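Look at `O[C@@H]1C[C@@H]1[CH2:1][OH:7]>>[H][H].O[C@@H]1C[C@@H]1[CH:1]=[O:7]` and ask which bonds have to be made and broken among C1, H1, O7 and H7. A hydrogen-hydrogen bond forms, a carbon-hydrogen bond breaks, a hydrogen-oxygen bond breaks and a carbon-oxygen single bond becomes a double bond: this pattern the step shares with the other members of its class, steps that start from one molecule, all from two public data sets, all recomputed at one level. In the steps of one class the same bonds change and the same ones share an atom; the members have at most 9 non-hydrogen atoms.

What is the starting molecule? It is a diol built on a cyclopropane: a three-membered carbon ring in which one carbon bears a hydroxyl group, the neighbouring carbon bears a hydroxymethyl group, and the third carbon is a methylene. The two substituted ring carbons are stereocentres, and the drawing gives the configuration of each. Where do you find the reacting atoms? All four sit in the side chain. C1 is the carbon of that chain: it is bonded to the ring, to O7 and to two hydrogens, and H1 is one of those two. O7 is the oxygen of the chain, and it bears H7. Which atoms have to meet, then? H1 and H7 stand on C1 and O7, and these two are bonded to each other. C1-H1 breaks, O7-H7 breaks, H7-H1 is the new bond, and O7-C1 rises to a double bond. At the saddle point C1, H1, H7 and O7 make up a ring of four atoms. What comes out? Two molecules: `[H][H]`, the hydrogen molecule, and `[O:7]=[CH:1][C@H]1C[C@H]1O`, an aldehyde, in which C1 now bears one hydrogen and O7 bears none.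

One level throughout, B3LYP-D3(BJ)/def2-SVP, geometries and harmonic frequencies included; 298.15 K, an ideal gas at 1 atm; in this class one molecule passes through the saddle point; each barrier is taken from the minimum at the reactant end of the path. From electronic to Gibbs free energy a barrier adds three changes: zero-point energy, thermal enthalpy, and entropy times minus the temperature. For this step the calculation gives 93.2 kcal/mol in electronic energy and 86.9 kcal/mol in free energy: its correction is -6.3 kcal/mol. Four in five of 102 counted steps of the class show a correction from -6.9 kcal/mol to -5.4 kcal/mol, median -5.9 kcal/mol; this step's correction lies inside that range. With only the electronic barrier of a further step in hand: take off 5.9 kcal/mol, keep 1.0 kcal/mol as margin; at least four of five counted steps lay inside. 93.2 kcal/mol less 5.9 kcal/mol leaves 87.3 kcal/mol; computed: 86.9 kcal/mol; the gap, 0.4 kcal/mol, lies inside the margin.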